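Which bonds change in the step `O=[C:7]=[CH:3]C(F)(F)F.C1CO[CH:9]=[CH:2]C1>>O=[C:7]1[C@H:3](C(F)(F)F)[C@@H:9]2OCCC[C@H:2]12`, and where does the shift of its computed barrier stand among the steps of its class? The step drawn here, read from left to right, is a [2+2] cycloaddition of a ketene with an alkene to a cyclobutanone. Two bonds have to be made, C3-C9 and C7-C2, and none is broken outright: C3-C7 drops to a single bond, and C2-C9 drops to a single bond. In the ketene, C7 stands between the oxygen and C3, double-bonded to both. C3 bears one hydrogen and the trifluoromethyl group. The alkene is a six-membered ring holding one oxygen atom, with its double bond between C2 and C9. C9 bears one hydrogen and is bound to the ring oxygen; C2 bears one hydrogen and is bound to a methylene group of the ring. In the product, C7, C3, C9 and C2 make up a four-membered ring, with C7 as its carbonyl carbon. This ring shares the C2-C9 edge with the six-membered ring. C3, C9 and C2 are stereocentres in the product, each with the configuration as drawn. The barriers told here are electronic energies, all at B3LYP-D3(BJ)/def2-SVP; the structures are the gas-phase ones throughout, and a solvent model is laid on them in single-point calculations; each barrier stands above the separated molecules. The barrier of this step is 8.1 kcal/mol in the gas phase, 4.6 kcal/mol in a conductor-like polarizable continuum model of toluene: a change of -3.5 kcal/mol. Across the 79 steps counted in this class, the shifts centre on a median of -1.7 kcal/mol, with eight of ten inside -3.1 kcal/mol to -0.9 kcal/mol; this step is one of the counted; it lies below that span. With a further step of the class in view, the estimate of the barrier in the conductor-like model of toluene is the value in the gas phase less 1.7 kcal/mol; the margin that goes with the estimate is 1.4 kcal/mol, the span's greatest distance from the median; the margin is as wide as the shift scatters in the class and says nothing of a model's accuracy; more than half of the median shift is margin here (1.4 kcal/mol of 1.7 kcal/mol): the direction carries to a further step, the size much less so. Worked through for this step, 8.1 kcal/mol less 1.7 kcal/mol equals 6.4 kcal/mol; the barrier computed in the conductor-like model of toluene is 4.6 kcal/mol, a distance of 1.8 kcal/mol, outside the margin; had nothing been taken off, 3.5 kcal/mol would lie between the two.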